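Which groups sit on or next to the reacting atoms in `FC(F)(F)c1cccc([C:9]([CH:1]=[C:2]=[O:5])=[O:4])c1.FC(F)(F)[CH:8]=[O:6]>>FC(F)(F)c1cccc([C:9]2=[CH:1][C:2](=[O:5])[O:6][C@@H:8](C(F)(F)F)[O:4]2)c1`? In the ketene, C9 carries a phenyl ring with a trifluoromethyl group meta to C9, and O4 stands on C9 as a ketone oxygen. C9 is also joined to C1, which bears one hydrogen and is double-bonded to C2. C2 in turn is double-bonded to O5, and C1, C2 and O5 make up the ketene unit. The partner is trifluoroacetaldehyde, where C8 bears one hydrogen and a trifluoromethyl group and is double-bonded to O6.

The step drawn here, read from left to right, is a [4+2] cycloaddition of an alpha-oxoketene with a carbonyl compound to a 1,3-dioxin-4-one.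

Which atoms of the two molecules become bonded? Two new bonds form between the molecules: O4-C8, from the ketone oxygen to the aldehyde carbon, and C2-O6, from the aldehyde oxygen to the central carbon of the ketene unit. As drawn, no bond breaks.

What happens to the drawn double bonds? C8-O6 drops to a single bond. O4-C9 drops to a single bond. C1-C2 drops to a single bond, and C9-C1 rises to a double bond.

What is new in `FC(F)(F)c1cccc([C:9]2=[CH:1][C:2](=[O:5])[O:6][C@@H:8](C(F)(F)F)[O:4]2)c1`? A six-membered ring runs through C9, C1, C2, O6, C8 and O4. C8 now bears two ring oxygens, its hydrogen and the trifluoromethyl group, and it is a stereocentre, drawn in one configuration. C2 now bears O6 beside its carbonyl oxygen O5.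

Barriers from the complex of the two partners, in electronic energy, in the gas phase, on geometries optimised at B3LYP-D3(BJ)/def2-SVP. From the separated molecules this step's barrier at B3LYP/def2-SVP reads 2.1 kcal/mol; they first bind to a complex 4.5 kcal/mol below them, and from that complex the barriers here are counted. The depth of the complex is no sharp number here: in a double-zeta basis close partners borrow each other's basis functions, and that lowers both the complex and the transition state by a few kcal/mol against the separated molecules.

This step's barrier reads 6.6 kcal/mol at B3LYP/def2-SVP and 6.7 kcal/mol at B3LYP-D3(BJ)/def2-SVP, a move by +0.1 kcal/mol. Eight of ten of the 248 steps of its class computed alike show a move between -1.7 kcal/mol and +1.4 kcal/mol, with a median of -0.7 kcal/mol: this step lies inside that span. In eight of ten or more of these steps the class's median, added to the barrier at B3LYP/def2-SVP, gave the barrier at B3LYP-D3(BJ)/def2-SVP to within 2.1 kcal/mol: on a next step of the class computed alike allow for that much. For this step too the sum came within the allowance: 5.9 kcal/mol, 0.8 kcal/mol from its barrier at B3LYP-D3(BJ)/def2-SVP; with nothing added the two barriers lie 0.1 kcal/mol apart; this step is itself among the 248 steps counted.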